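Start with what sits on and beside the reacting atoms in the reaction as drawn: `O=[C:9]=[CH:8][C:2](Cl)=[O:3].C[Si](C)(C)C[C:4](C)=[O:5]>>C[Si](C)(C)C[C@@:4]1(C)[O:3][C:2](Cl)=[CH:8][C:9](=O)[O:5]1`. The step drawn here, read from left to right, is a [4+2] cycloaddition of an alpha-oxoketene with a carbonyl compound to a 1,3-dioxin-4-one.

What do you see in `O=[C:9]=[CH:8][C:2](=[O:3])Cl`? A chain of three carbons. C9 is the ketene carbon, doubly bonded to its own oxygen on one side and to C8 on the other. C8 carries one hydrogen and links C9 to C2. C2 is the carbon of an acid chloride: it bears the chlorine and a double bond to O3.

And `C[C:4](=[O:5])C[Si](C)(C)C`? It is a ketone. C4 is its carbonyl carbon, doubly bonded to O5, and it carries a methyl group and a methylene group. That methylene group joins C4 to a trimethylsilyl group, so the silicon stands one carbon away from the reacting atom. No bond to silicon changes in this step.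

Which bonds have to change? Two bonds form, both of them between the two molecules: O3-C4 and C9-O5. Three bonds lose a double-bond order: O3-C2 drops to a single bond, C8-C9 drops to a single bond, and C4-O5 drops to a single bond. C2-C8 rises to a double bond.

What is new in `C[C@@:4]1(C[Si](C)(C)C)[O:5][C:9](=O)[CH:8]=[C:2](Cl)[O:3]1`? A six-membered ring of O3, C2, C8, C9, O5 and C4. C4 now bears two ring oxygens beside its methyl group and its silylated methylene group. C2 bears the chlorine and O3, and C9 is a carbonyl carbon that bears O5.

The geometries come from B3LYP-D3(BJ)/def2-SVP; the barriers, electronic energies in the gas phase, count from the complex of the two partners. From the separated molecules this step's barrier at M06-2X/def2-TZVP reads 0.4 kcal/mol; they first bind to a complex 2.1 kcal/mol below them, and from that complex the barriers here are counted. 2.5 kcal/mol at M06-2X/def2-TZVP, 2.9 kcal/mol at ωB97M-V/def2-TZVP: this step's barrier moves by +0.4 kcal/mol between the two. Over 248 steps of the class, computed alike, that change has a median of -1.1 kcal/mol; its middle eight tenths run from -1.5 kcal/mol to -0.7 kcal/mol: this step lies over the upper end of that span. A next step of this class computed alike: its barrier at M06-2X/def2-TZVP plus the class's median, give or take 0.4 kcal/mol, is what to expect at ωB97M-V/def2-TZVP: it held in eight of ten or more of these steps. On this step itself 2.5 kcal/mol with the median added gives 1.4 kcal/mol, 1.5 kcal/mol from the 2.9 kcal/mol at ωB97M-V/def2-TZVP: outside that allowance; with nothing added the two barriers lie 0.4 kcal/mol apart; this step is itself among the 248 steps counted.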